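Put yourself where the forecaster stood. You can see the structures and the bonds that change, and you can see no number from any calculation. Here is the reaction: `C(COc1ccccc1C1CCN(CC1)c1ccn2c(CC3CC3)nnc2[c:5]1[Cl:6])OC.c1[c:1]([O-:4])cccc1>>c1(C2CCN(c3ccn4c(CC5CC5)nnc4[c:5]3[O:4][c:1]3ccccc3)CC2)ccccc1OCCOC.[Cl-:6]`. What happens here is an attack by an anion at an aromatic carbon that carries a halogen.

What can you read off the drawing? O4 carries the negative charge of the phenoxide, and C5 is a ring carbon that bears Cl6. C5-O4 forms and C5-Cl6 breaks. So you have three questions: what is the barrier, and how long is each of these two bonds at the saddle point?

What would the forecaster argue? The forecaster mistakenly reasoned that the nitrogens of the fused rings could take up the negative charge from the attack at C5, though ordinary resonance puts that charge only on carbons of the attacked ring. It thought the amino nitrogen on the neighbouring carbon would donate electrons into the ring and work against the attack. The forecaster judged the phenoxide to be a fairly weak nucleophile that would gain little on addition. It reasoned that chloride would be a good leaving group in the gas phase. It expected the carbon-chlorine bond to be moderately stretched at the saddle point. The forming carbon-oxygen bond should lie well beyond its final length, and the forecaster reasoned that a weak nucleophile needs a fairly advanced approach. For the barrier, the forecaster reasoned that the two partners in contact would have to reorganise around the attacked carbon. It judged that charge spreading into the fused rings would help, following its earlier premise about their nitrogens, while the amino group would cost energy. The forecaster concluded with one value for the barrier.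

Now for the calculation. Counting starts at the partners' complex, with gas-phase free energy (Grimme's treatment of low modes, 298 K, 1 atm). The origin of both geometries and energies is OrbMol v2, a neural network potential.

How high is the step? The calculation gives a 22.5 kcal/mol barrier. The blind guess of 21.0 kcal/mol for the barrier proved 1.5 kcal/mol too low. And the energy of the step as a whole? Overall it comes with a reaction energy of -24.1 kcal/mol, between the minima at either end, with the products still together as one complex. Just one starting conformer and arrangement of the partners was followed.

Turn to the bonds. GFN2-xTB provided the Wiberg bond orders and the charges. The saddle point shows a bond order of 0.48 for C5-O4 at the saddle and a bond order of 0.91 for C5-Cl6. The phenoxide's own bond to its oxygen has a bond order of 1.20 for C1-O4.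

What about the lengths? Take C5-O4, the bond that forms. The optimised structures have C5-O4 at 1.38 Å at the end of the path, beside C5-O4 measuring 1.80 Å at the saddle point. The forecast of 1.88 Å for C5-O4 turned out 0.08 Å too long.

Now C5-Cl6, the bond that breaks. Here the calculation shows C5-Cl6 measuring 1.73 Å at the path's start, beside a C5-Cl6 length of 1.78 Å in the transition state. The forecast of 2.12 Å for C5-Cl6 came out 0.34 Å too long. The potential stands in for ωB97M-V in def2-TZVPD. To match DFT on steps of this kind, the energy of the saddle point was lowered by three tenths of a kcal/mol.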